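What could the forecaster see, and what could it not? It could see the drawing and the bonds that change, and it could see no energy, no length and no bond order. The step as drawn runs `c1cc([C:8]([CH:4]=[C:3]=[O:5])=[O:10])co1.[CH:7]#[CH:2]>>c1cc(-[c:8]2[cH:4][c:3](=[O:5])[cH:2][cH:7][o:10]2)co1`. As drawn, from left to right, this step is a [4+2] cycloaddition of an alpha-oxoketene with an alkyne to a 4H-pyran-4-one. Partner A is `[O:5]=[C:3]=[CH:4][C:8](=[O:10])c1ccoc1`, which bears C3, C4, O5, C8 and O10, and partner B is `[CH:7]#[CH:2]`, which bears C2 and C7.

What can anyone read off these structures? In partner A, O10 is double-bonded to C8, C8 carries the furan ring and C4, C4 is double-bonded to C3, and C3 is double-bonded to O5. Partner B is a triple bond between C2 and C7 with one hydrogen at each end. Two bonds form, O10-C7 and C3-C2. The product as drawn holds a new six-membered ring that carries the furan ring.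

From here on the drawing alone gives out, and the rest was reasoning. The forecaster reasoned that C3 should be strongly electrophilic. It argued that the bond from C3 to the alkyne should form well ahead of O10-C7, and that the oxygen end should close only once charge had begun to build at C7. The forecaster concluded that C3-C2 should be much shorter than O10-C7 at the transition state. It argued that partner B must bend at both carbons, which should raise the barrier. The forecaster reasoned that bringing two molecules together should add a further entropic cost. It judged partner A very reactive, and it expected a strongly exergonic step. The forecaster concluded that the transition state should be early, with the ring still quite open. From these costs and that reactivity the forecaster inferred a figure for the barrier.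

Each of these claims needs a test. Is there one saddle point between the two sides at all? The path runs in one stage, and the transition state has a single imaginary frequency of 466i cm-1.

How high does it stand? The level is PBE0-D3(BJ)/def2-SVP//B3LYP-D3(BJ)/def2-SVP in the gas phase and the energies are given in free energy (harmonic, 1 M), unless something else is named; a barrier is counted from the separated molecules. The starting figure is a 14.4 kcal/mol barrier in electronic energy above the separated molecules at B3LYP-D3(BJ)/def2-SVP in the gas phase. How much then hangs on the choice of method? With the saddle point and the minima on both sides kept as optimised at B3LYP-D3(BJ)/def2-SVP, the barrier in free energy (harmonic, 1 M) above the separated molecules in the gas phase comes to 23.9 kcal/mol at B3LYP-D3(BJ)/def2-SVP, 22.1 kcal/mol at B3LYP-D3(BJ)/6-31G(d), 27.5 kcal/mol at B3LYP-D3(BJ)/def2-TZVP, 28.7 kcal/mol at M06-2X/6-31G(d) and 23.3 kcal/mol at PBE0-D3(BJ)/def2-SVP. The blind forecast of 31.0 kcal/mol for the barrier in free energy (harmonic, 1 M) above the separated molecules at PBE0-D3(BJ)/def2-SVP//B3LYP-D3(BJ)/def2-SVP in the gas phase came out 7.7 kcal/mol too high.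

What lies on the far side of the saddle point? The calculation gives a -56.8 kcal/mol reaction energy in free energy (harmonic, 1 M) between the separate, relaxed molecules of the two sides at PBE0-D3(BJ)/def2-SVP//B3LYP-D3(BJ)/def2-SVP in the gas phase.

Now the geometry, one contact at a time. The carbon-carbon contact comes out in the optimised structure as C3-C2 at 2.10 Å at the transition state. The forecast of 2.05 Å for C3-C2 came out 0.05 Å too short, which counts as a hit. The carbon-oxygen contact in the same structure is O10-C7 at 2.18 Å. The forecast of 2.60 Å for O10-C7 came out 0.42 Å too long. What distance do the two contacts have to reach? The path ends with O10-C7 at 1.35 Å at the product end of the path and C3-C2 at 1.47 Å.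

What does the imaginary mode move? Of the stretching of the two forming bonds in the imaginary mode, O10-C7 makes up 29%, and of the stretching of the two forming bonds in the imaginary mode, C3-C2 makes up 71%.

What does reaching this geometry cost each partner? The electronic distortion energy of partner B at B3LYP-D3(BJ)/def2-SVP in the gas phase, 7.8 kcal/mol, is smaller than that of partner A, 15.4 kcal/mol. Set against these stands an electronic interaction energy of -8.9 kcal/mol between the two distorted partners at the transition state at B3LYP-D3(BJ)/def2-SVP in the gas phase.

One question remains, and lengths alone leave it open: where on the path does this structure lie? That needs a measure of bonding. Bond orders are Wiberg bond orders in the IAO basis and charges are IAO charges, at B3LYP-D3(BJ)/def2-SVP. Inside partner A the optimised structure has C8-C4 with a bond order of 1.20 at the transition state, O10-C8 with a bond order of 1.57 and C4-C3 with a bond order of 1.45. For the new bonds, O10-C7 has covered 17% of the way to its product bond order, and C3-C2 has covered 30% of the way to its product bond order. The two forming bonds have made 23% of their change in bond order on average. The blind forecast that the transition state would be early holds: the saddle point is early. For steps of this kind the more reliable ωB97M-V/def2-TZVP puts the reaction energy about 13 kcal/mol higher than PBE0-D3(BJ)/def2-SVP does, which would make it about -44 kcal/mol in free energy for this step. On the same geometries ωB97M-V/def2-TZVP puts this step's barrier 4.6 kcal/mol higher than B3LYP-D3(BJ)/def2-TZVP does.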